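`O=C(C[N:7](C(C)C)C(C)C)Nn1c(-c2ccc(cc2)OC)nnc1S`

Two isopropyl groups and a methylene sit on N7 of the substrate, `O=C(C[N:7](C(C)C)C(C)C)Nn1c(-c2ccc(cc2)OC)nnc1S`. Beyond that methylene comes an amide, whose nitrogen is bonded to a five-membered ring with three nitrogens; the ring carries a sulfur and a methoxyphenyl group. In the chloroacetamide, `[Cl:8][CH2:1]C(NC)=O`, C1 is a methylene that carries Cl8 and is joined to the carbonyl carbon of an amide whose nitrogen bears a methyl group. The products as drawn are `C(C[N+:7](C(C)C)([CH2:1]C(NC)=O)C(C)C)(Nn1c(-c2ccc(OC)cc2)nnc1S)=O` and `[Cl-:8]`.

The change drawn is a displacement of halide from an alkyl halide by a tertiary amine.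

Two bonds change: N7-C1 forms and C1-Cl8 breaks. In the product N7 bears four carbons and a formal positive charge, and Cl8 is a chloride ion. With two isopropyl groups on N7 and a carbonyl carbon on C1, what does the transition state look like? How close are N7 and C1 there, and how long is C1-Cl8?

The optimised structure has 2.05 Å for N7-C1 and 2.35 Å for C1-Cl8 at the saddle point. Set beside those lengths, the calculation yields C1-Cl8 at 1.79 Å at the path's reactant end and N7-C1 at 1.51 Å at the product end.

Length is one measure; how much bond is there on each side? For that question, GFN2-xTB gave the Wiberg bond orders and the charges. The computed values are N7-C1 with a bond order of 0.38 at the saddle point and C1-Cl8 with a bond order of 0.47.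

The reactants are neutral, and the products are a cation and an anion. Which molecule gives up charge at the saddle point, and which takes it up? Here the substrate has given up charge at the transition state, and the chloroacetamide has taken up charge at the saddle point.

That leaves the height of the step.

The neural network potential OrbMol v2 produced the geometries and energies.

On the energies, the scale is gas-phase electronic energy, from the complex of the two partners, unless noted. How high is the climb for this pair? This step has a 36.3 kcal/mol barrier. One starting conformer stands behind the barrier. The potential approximates ωB97M-V with def2-TZVPD.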